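Bonds to track in `C[C:3](C)=[CH:9]N.C[CH2:1][O:7]N>>C[C:3](C)([O:7]N)[C@H:9](N)[CH2:1]C`: C1-C9 and O7-C3 have to be made, C1-O7 has to be broken. A carbon-carbon bond forms, a carbon-oxygen bond forms, a carbon-oxygen bond breaks and a carbon-carbon double bond becomes a single bond: this step and the other members of its class, steps that start from two molecules, taken from a public data set and computed anew, share this pattern of bonds. Membership goes by the changing bonds and by which of them share an atom, not by what else the molecules bear; the largest member has 10 non-hydrogen atoms.

Now the two molecules. `C[C:3](C)=[CH:9]N` is an enamine: C3 and C9 share the double bond, C3 carries two methyl groups, and C9 carries one hydrogen and an amino group. `C[CH2:1][O:7]N` is the ethyl ether of hydroxylamine: C1 is the methylene carbon of the ethyl group, bearing two hydrogens and a methyl group, and O7 is bonded to C1 and to an amino nitrogen. The ethyl group passes from O7 to C9: C1-O7 breaks and C1-C9 forms. O7-C3 forms on the other carbon of the double bond, and C3-C9 drops to a single bond. At the saddle point C1, O7, C3 and C9, the reacting atoms, form a ring of four atoms. In `C[CH2:1][C@@H:9](N)[C:3](C)(C)[O:7]N` C3 bears two methyl groups, C9 and the aminooxy oxygen O7; C9 bears a hydrogen, an amino group, C3 and the ethyl carbon C1, and it is drawn as a stereocentre; C1 bears its methyl group, two hydrogens and C9.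

Both barriers are electronic energies in the gas phase, counted from the separated molecules, on geometries from B3LYP-D3(BJ)/def2-SVP. At B3LYP-D3(BJ)/def2-SVP this step's barrier is 70.2 kcal/mol, at ωB97M-V/def2-TZVP 80.2 kcal/mol: a move by +10.0 kcal/mol. For that change the class's median is +5.3 kcal/mol over 179 steps computed alike; eight of ten lie between +2.7 kcal/mol and +9.2 kcal/mol; this step lies over the upper end of that span. For a next step of this class computed alike, add the class's median to its barrier at B3LYP-D3(BJ)/def2-SVP and allow 3.9 kcal/mol either way for the barrier at ωB97M-V/def2-TZVP: the sum lay that near in eight of ten or more of the steps counted. For this step the sum of 70.2 kcal/mol and the median is 75.5 kcal/mol; the barrier at ωB97M-V/def2-TZVP is 80.2 kcal/mol, 4.7 kcal/mol away, outside the allowance; without the median the distance is 10.0 kcal/mol. This step is itself among the 179 steps counted.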